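In `C[C:9](C)([CH:1]=[O:3])[CH2:6][CH3:7]>>C[C:9](C)=[CH:1][OH:3].[CH2:7]=[CH2:6]`, O3-H7 forms, C7-H7 breaks and C9-C6 breaks. The class of this step gathers steps that start from one molecule, drawn from two public data sets and recomputed alike, in each of which, as here, a hydrogen-oxygen bond forms, a carbon-carbon bond breaks, a carbon-hydrogen bond breaks, two carbon-carbon single bonds become double bonds and a carbon-oxygen double bond becomes a single bond. The sorting looks at the changing bonds and at which of them share an atom, at nothing beyond in the molecule; the members hold up to 10 non-hydrogen atoms. The starting material is one neutral molecule, an aldehyde. Its carbonyl carbon C1 carries the oxygen O3, one hydrogen and the quaternary carbon C9. Besides C1, C9 bears two methyl groups and an ethyl group, whose methylene carbon is C6 and whose end carbon is C7. H7 is one of the three hydrogens on C7. The step links the carbonyl oxygen with the far end of the ethyl group: O3 takes H7 from C7, and the two-carbon unit parts from C9. At the saddle point the reacting atoms O3, C1, C9, C6, C7 and H7 form a ring of six atoms. C6-C7 rises to a double bond, and these two carbons leave as ethene, each with two hydrogens. C9-C1 rises to a double bond and C1-O3 drops to a single bond, which gives an enol: O3 is now a hydroxyl oxygen bearing the former H7, and C9 bears only its two methyl groups beside the new double bond. Gas phase, electronic energies, barriers from the minimum at the reactant end of the path; the geometries come from B3LYP-D3(BJ)/def2-SVP. +6.2 kcal/mol: by so much this step's barrier moves from B3LYP-D3(BJ)/def2-SVP, 54.1 kcal/mol, to ωB97M-V/def2-TZVP, 60.3 kcal/mol. In its class, 32 steps computed alike, the same change comes to +6.4 kcal/mol in the median and to between +4.3 kcal/mol and +8.1 kcal/mol in eight of ten: this step lies inside that span. For a next step computed alike expect the barrier at ωB97M-V/def2-TZVP within 2.1 kcal/mol of its barrier at B3LYP-D3(BJ)/def2-SVP plus the class's median: it held in eight of ten or more of these steps. Taken as it is, this step's barrier at B3LYP-D3(BJ)/def2-SVP misses the one at ωB97M-V/def2-TZVP by 6.2 kcal/mol; once the median is added the distance is 0.2 kcal/mol (the sum: 60.5 kcal/mol): within the allowance. The 32 steps counted include this step.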